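Student: If I know the median barrier of a class of reactions, what does that tell me about one reaction in it?

How far can a class's median stand in for one of its members? Let us take a single case and walk through it, beginning with the drawings.

The reactant is `[H]/[N:5]=[C:7](/[C:6](N)=[N:4]/N)[NH:9]O`. C7 and C6 are joined by a single bond. C7 carries a double bond to N5 and a single bond to N9, and N9 bears a hydroxyl group. C6 carries an amino group and a double bond to N4, and N4 bears an amino group of its own. The product is `N[N:4]([C:6](N)=[C:7]=[NH:5])[NH:9]O`. Compare the two drawings atom by atom. N9, with its hydroxyl group still on it, has left C7 and now sits on N4. In bond terms, N9-C7 breaks and N9-N4 forms. The rest of the skeleton adjusts in the drawing: C6-N4 drops to a single bond, and C7-C6 rises to a double bond. C7 ends up with two double bonds, one on either side. N9, C7, C6 and N4 make up a ring of four atoms at the transition state, and N5 lies outside it.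

How high is the climb for such a shift? A word on conventions comes before the answer: energies are given in electronic energy at ωB97M-V/def2-TZVP//B3LYP-D3(BJ)/def2-SVP in the gas phase, unless something else is named, and a barrier is counted from the minimum at the reactant end of the path. For this reaction the calculation finds a barrier of 87.9 kcal/mol in electronic energy above the minimum at the reactant end of the path at ωB97M-V/def2-TZVP//B3LYP-D3(BJ)/def2-SVP in the gas phase. Where does the path end? The product side lies at a reaction energy of 54.1 kcal/mol in electronic energy between the minima at the two ends of the path at ωB97M-V/def2-TZVP//B3LYP-D3(BJ)/def2-SVP in the gas phase.

Now to the class.

The members of the class share this much: N9-N4 forms, N9-C7 breaks, and C7-C6 and C7-N5 and C6-N4 change their bond order, from one reactant molecule, in the RGD1 data set, computed anew at B3LYP-D3(BJ)/def2-SVP. Nothing else is shared by rule. The numbers of the class are counted over 43 of the reactions of this class from the RGD1 data set that we have computed anew, each with a path of our own that joins its two ends.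

Over those reactions the count gives a median barrier of the class of 86.4 kcal/mol in electronic energy above the minimum at the reactant end of the path. That median is the anchor. How wide is the spread around it? One end is marked by a 10th-percentile barrier of the class of 71.1 kcal/mol. The other end is marked by a 90th-percentile barrier of the class of 97.6 kcal/mol.

What does the card say about our case when our case is taken out of the count? Here the class card's estimate of 86.3 kcal/mol for the barrier in electronic energy above the minimum at the reactant end of the path at ωB97M-V/def2-TZVP//B3LYP-D3(BJ)/def2-SVP in the gas phase, made without this reaction, came out 1.6 kcal/mol too low. How does the card do across the reactions it counts? Its record is a mean absolute error of 9.7 kcal/mol for the card's own estimate of the barrier in electronic energy (the median of the other members), each member left out in turn. As a count, for 28% of the members the left-out estimate lies within two kcal/mol of the calculated barrier.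

The geometry of the saddle point remains. How long are the two bonds that change hands? The optimised saddle point has 1.62 Å for N9-N4 and 1.64 Å for N9-C7 at the transition state. For the forming bond, the class card's estimate of 1.81 Å for N9-N4 at the transition state, made without this reaction, came out 0.19 Å too long. For the breaking bond, the class card's estimate of 1.57 Å for N9-C7 at the transition state, made without this reaction, came out 0.07 Å too short. The spread for that bond runs from a 10th-percentile N9-C7 length of 1.55 Å at the transition states of the class to a 90th-percentile N9-C7 length of 1.95 Å.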